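`C/[C:1](N)=[C:2](/O)[NH:7][CH:6]=O`

A: Start with what sits on the reacting atoms. C1 bears a methyl group and an amino group and is double-bonded to C2. C2 bears a hydroxy group and is also bonded to N7. N7 carries one hydrogen and a formyl group, and the carbon of that formyl group is C6.

B: Write the step out, so that we both read the same thing.

A: The step as drawn is `C/[C:1](N)=[C:2](/O)[NH:7][CH:6]=O>>[H]/[N:7]=[C:2](/O)[C:1](C)(N)[CH:6]=O`.

B: Which bonds change?

A: C1-C6 forms and N7-C6 breaks. N7-C2 rises to a double bond, and C2-C1 drops to a single bond. So the formyl group moves from N7 to C1. In the product C1 is bonded to the methyl carbon, the amino nitrogen, C2 and C6. The methyl, amino and hydroxy groups stay where they are.

B: Is there a ring anywhere?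

A: Neither drawn structure contains one. At the transition state the reacting atoms C1, C2, N7 and C6 form a ring of four atoms.

B: What will we watch along the path?

A: The lengths of C1-C6 and N7-C6, and their bond orders; bond orders are Wiberg bond orders in the IAO basis.

B: Before any numbers, what would one expect from the structures alone?

A: The forecaster reasoned that the amino group on C1 would make C1 a good nucleophile, which is a mistake: that group donates to the far carbon of the double bond, C2. The forecaster reasoned that C6 would be only a moderate electrophile and that the small ring would force poor overlap. It expected the attack to be costly.

B: And the timing of the two bonds at C6?

A: The forecaster reasoned that the small ring would make the forming bond run ahead. It expected C1-C6 to build up bonding while N7-C6 was still largely intact. Only then should N7 leave and N7-C2 gain double-bond character. The forecaster pictured a path in two stages.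

B: And the place of the transition state on that path?

A: The forecaster argued that the step would give up a conjugated system for an isolated aldehyde on a quaternary carbon. It expected the product to lie above the reactant and the transition state to sit late.

B: Now the path itself. How are its energies counted?

A: Unless something else is named, an energy here is an electronic energy at B3LYP-D3(BJ)/def2-SVP in the gas phase, and a barrier is counted from the minimum at the reactant end of the path.

B: Where does the transition state lie?

A: The transition state lies at 67% of the stretch of the path in which the bonds change.

B: What do the two bonds at C6 look like at that point?

A: 67% into the stretch of the path in which the bonds change, the electronic energy at B3LYP-D3(BJ)/def2-SVP in the gas phase stands at 58.9 kcal/mol above the minimum at the reactant end of the path; C1-C6 is 2.13 Å long (bond order 0.34), N7-C6 is 1.98 Å long (0.42).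

B: What does that top amount to as a barrier?

A: The climb comes out as a 58.9 kcal/mol barrier in electronic energy above the minimum at the reactant end of the path at B3LYP-D3(BJ)/def2-SVP in the gas phase. Beside it stands a 58.9 kcal/mol barrier in electronic energy above the minimum at the reactant end of the path at ωB97M-V/def2-TZVP//B3LYP-D3(BJ)/def2-SVP in the gas phase. As to the height, the blind forecast of 38.0 kcal/mol for the barrier in electronic energy above the minimum at the reactant end of the path at B3LYP-D3(BJ)/def2-SVP in the gas phase lies 20.9 kcal/mol under the calculated value.

B: And the position of the transition state?

A: The blind forecast that the transition state would be late does not hold: judged by how far the bond changes have come, the transition state is central.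

B: Do the two bonds at C6 change together or one after the other?

A: N7-C6 is half changed at 61% of the stretch of the path in which the bonds change. Next to that, C1-C6 is half changed at 73% of that stretch. On the sequence of the pair, the blind forecast that C1-C6 would change before N7-C6 along the path is one that the numbers lean against: they put N7-C6 ahead, though not by enough on every measure for a firm call.

B: How many stages does the path run in?

A: The forecast that the path would run in two stages does not hold: the path runs in one stage.

B: What do the same two bonds look like past the saddle point?

A: 99% into the stretch of the path in which the bonds change, the electronic energy at B3LYP-D3(BJ)/def2-SVP in the gas phase stands at 21.8 kcal/mol above the minimum at the reactant end of the path; C1-C6 is 1.62 Å long (bond order 0.85), N7-C6 is 2.60 Å long (0.05). The point at 99% of that stretch is not the path's end: its energy stands 14.6 kcal/mol above the minimum at the product end of the path. The calculation gives a reaction energy of 7.2 kcal/mol in electronic energy between the minima at the two ends of the path at B3LYP-D3(BJ)/def2-SVP in the gas phase.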